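What happens, bond by bond, when this nitrone meets this unsaturated aldehyde, and how high is the barrier of the step?

Let us start with the drawing and with what sits on each reacting atom: `C=CC[N+:9](=[CH2:8])[O-:3].O=C[CH:6]=[CH2:7]>>C=CC[N:9]1[CH2:8][CH2:7][C@H:6](C=O)[O:3]1`. As drawn, from left to right, this step is a 1,3-dipolar cycloaddition of a nitrone to an alkene.

The nitrone brings three reacting atoms in a row: C8, N9 and O3. C8 is a methylene end with two hydrogens, double-bonded to N9. N9 holds the positive formal charge and bears an allyl group, whose own double bond lies one carbon away from N9. O3 is singly bonded to N9, holds the negative formal charge and bears nothing else.

The aldehyde brings two reacting atoms, C6 and C7, joined by a double bond. C7 is a methylene end with two hydrogens. C6 has one hydrogen and the formyl group, so the carbonyl carbon stands directly next to a reacting atom.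

Now the bonds. Two bonds form: C8-C7 joins the two methylene ends, and O3-C6 joins the nitrone oxygen to the carbon that bears the formyl group. C8-N9 drops to a single bond, and C7-C6 drops to a single bond. At the transition state the five reacting atoms form a ring, and the shape of that saddle point is exo, with the formyl group's carbonyl s-cis to the reacting C7-C6 double bond.

What is new in the product is a ring of five atoms that holds both new bonds. Its formal charges are gone, N9 keeps the allyl group, and C6, which keeps the formyl group, is now a stereocentre.

Both barriers are electronic energies in the gas phase, counted from the complex of the two partners, on geometries from B3LYP-D3(BJ)/def2-SVP. Counted from the separated molecules this step's barrier at B3LYP-D3(BJ)/def2-SVP is 0.7 kcal/mol: the two first bind to a complex 7.9 kcal/mol below them, and it is from that complex that the climb to the saddle point starts; so the barriers here count from it. The depth of the complex is no sharp number here: in a double-zeta basis close partners borrow each other's basis functions, and that lowers both the complex and the transition state by a few kcal/mol against the separated molecules. The barrier of this step: 8.6 kcal/mol at B3LYP-D3(BJ)/def2-SVP; 10.8 kcal/mol at B3LYP-D3(BJ)/def2-TZVP; the move, +2.2 kcal/mol. Over 386 steps of the class, computed alike, that change has a median of +2.5 kcal/mol; its middle eight tenths run from +1.7 kcal/mol to +3.1 kcal/mol: this step lies inside that span. A next step of this class computed alike: its barrier at B3LYP-D3(BJ)/def2-SVP plus the class's median, give or take 0.8 kcal/mol, is what to expect at B3LYP-D3(BJ)/def2-TZVP: it held in eight of ten or more of these steps. For this step too the sum came within the allowance: 11.1 kcal/mol, 0.3 kcal/mol from its barrier at B3LYP-D3(BJ)/def2-TZVP; with nothing added the two barriers lie 2.2 kcal/mol apart; this step is itself among the 386 steps counted.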